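`O(c1c(Cl)c[c:6]([c:2](-[c:5]2[c:8]3c(nc([n:9]2)C)[nH]c(C)[cH:4]3)[cH:7]1)[Cl:3])C`

A benzene ring and a fused pyrrolopyrimidine are joined by a single bond from C2 of the benzene ring to C5 of the pyrimidine ring. The benzene ring carries a methoxy group and chlorines, and the pyrimidine and pyrrole rings each carry a methyl group. The pyrrole nitrogen bears a hydrogen. The structure is `O(c1c(Cl)c[c:6]([c:2](-[c:5]2[c:8]3c(nc([n:9]2)C)[nH]c(C)[cH:4]3)[cH:7]1)[Cl:3])C`. The moving part is the bond C5-C2, the only link between the ring systems, and no bond forms or breaks along the path. What happens here is a biaryl-type turn through the plane. Of the four atoms beside the axis, C8 belongs to a fused ring, N9 is bare, C6 bears a chlorine and C7 bears a hydrogen. Behind both energies and geometries stands OrbMol v2 (a neural network potential).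

From the drawing alone, the forecaster took the rings to be strongly twisted at the start, with the chlorine on C6 out of the plane, because turning relieved its contact with N9 or H4 and conjugation across the bond was too weak to resist. The peri-like H4 was thought to add a little to the twist beyond that of a simple aryl azine with a single ortho chlorine. This flat passage was judged the easier of the planar passages, since the chlorine faced the small nitrogen rather than the H4 side. It still carried a pair of penalties: H7 pressed against H4, though the pyrrole ring splayed H4 away and softened that contact, and the chlorine sat inside its contact distance with N9, its lone pairs repelling the nitrogen lone pair. Widening of the angles at C2 and C5 was taken to relieve part of this, regained conjugation to return a little energy, and the remote methoxy group to add only slight buttressing near H7. Summing comparable shares from the hydrogen contact and the chlorine-nitrogen repulsion, then allowing for relaxation, gave the forecaster a single estimate of the barrier.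

The calculation then followed the path from the start through the saddle point to the end. The potential mimics ωB97M-V/def2-TZVPD. The angle between the two ring planes goes from about 55° at the start to 0° at the saddle point and to about 60° at the end. At the transition state C8 faces C7 and N9 faces C6, and the torsion angle C8-C5-C2-C6 is 180° at the transition state. Where C8 passes C7, the nearest approach is H4···H7 at 1.79 Å. At the transition state, where N9 meets C6, N9···Cl3 is down to 2.86 Å. The geometry of the link is completed by the bond and the angle at C5. C5-C2 is 1.49 Å at all three points, and the angle C8-C5-C2 is 121° at the start, 125° at the saddle point and 121° at the end. The scale is gas-phase electronic energy, from the first minimum. The path passes over a 7.0 kcal/mol barrier. The path started from a single starting conformer. Set beside these results, the forecast reads as follows. The guess for the barrier, 9.0 kcal/mol, came out 2.0 kcal/mol too high. The guess for the twist at the start, 58°, lay about 3° too wide. The end minus the start is 0.0 kcal/mol, too little to call one the lower. Only this passage was computed, not the one that brings C8 past C6.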